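Notes to self on the acetyl nitrile oxide plus furyl enal cycloaddition. The full reaction is `CC(=O)[C:6]#[N+:2][O-:3].O=C/[CH:1]=[CH:8]/c1ccco1>>CC(=O)[C:6]1=[N:2][O:3][C@@H:8](c2ccco2)[C@@H:1]1C=O`.

Start with what sits where. In `CC(=O)[C:6]#[N+:2][O-:3]` the carbon C6 carries an acetyl group on one side and is triply bonded to N2 on the other; N2 bears the formal positive charge and O3 the formal negative one. In `O=C/[CH:1]=[CH:8]/c1ccco1` the alkene is C1-C8. C1 carries the aldehyde group, C8 carries the furan ring, attached through the ring carbon next to the furan oxygen. The alkene is drawn trans.

In the product `CC(=O)[C:6]1=[N:2][O:3][C@@H:8](c2ccco2)[C@@H:1]1C=O` C6 is joined to C1 and O3 is joined to C8, so the aldehyde ends up next to the acetyl-bearing carbon and the furyl group next to the ring oxygen. Two bonds form: C6-C1 is a new bond, and O3-C8 is a new bond. C6-N2 drops to a double bond and C1-C8 drops to a single bond. The reacting atoms C6, N2, O3, C8 and C1 make up a ring of five atoms at the transition state.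

Questions to carry along the path. Where in the stretch of bond changes does the transition state lie? Do the two new bonds change together or one after the other? How high is the barrier?

Conventions, stated once: the bond orders are of Wiberg's kind, in the IAO basis and the charges are IAO charges. Also, the level is B3LYP-D3(BJ)/def2-SVP in the gas phase and the energies are given in electronic energy, unless something else is named; a barrier is counted from the complex of the two partners.

Now walk from the reactant end. The things to look at near the top of the climb are the two gaps between the partners, carbon to carbon and oxygen to carbon, along with the energy. In the calculation, at 25% of the stretch of the path in which the bonds change the electronic energy at B3LYP-D3(BJ)/def2-SVP in the gas phase is 13.2 kcal/mol above the complex of the two partners, with C6-C1 at 2.25 Å (bond order 0.21), O3-C8 at 2.44 Å (0.14).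

Next, the position of the saddle point itself: the transition state lies at 34% of the stretch of the path in which the bonds change. The computed path has a 14.0 kcal/mol barrier in electronic energy above the complex of the two partners at B3LYP-D3(BJ)/def2-SVP in the gas phase. A single-point energy on the same geometries yields a 17.1 kcal/mol barrier in electronic energy above the complex of the two partners at ωB97M-V/def2-TZVP//B3LYP-D3(BJ)/def2-SVP in the gas phase.

What does the path look like as a whole? Here the path has a single stage.

Then the question of sequence for the two new bonds. Along the reaction coordinate, C6-C1 reaches half of its change at 43% of the stretch of the path in which the bonds change, while O3-C8 reaches half of its change at 64% of that stretch. As for the order, along the path O3-C8 lags behind C6-C1.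

The remaining thing to look at is the product end of the stretch: how closed the five-membered heterocycle is on its carbon side and on its oxygen side, and where the energy stands. For the optimised path, at 98% of the stretch of the path in which the bonds change the electronic energy at B3LYP-D3(BJ)/def2-SVP in the gas phase is 15.4 kcal/mol below the complex of the two partners, with C6-C1 at 1.55 Å (bond order 0.94), O3-C8 at 1.62 Å (0.78).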